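`COC(OC)[C:2]1=[CH:3][C@H:8](OC)[C:4]1=O>>COC(OC)[C:2](/[CH:3]=[CH:8]\OC)=[C:4]=O`

`CO[C@H:8]1[CH:3]=[C:2](C=O)[C:4]1=O>>CO/[CH:8]=[CH:3]\[C:2](C=O)=[C:4]=O`

The pair shown is made of two reactions of a single class: from left to right as drawn, an electrocyclic ring opening of a cyclobutenone to a vinylketene each time.

Same in both the dimethoxymethyl member and the formyl member: the left-hand side is a cyclobutenone, a four-membered carbon ring with a ketone in the ring and a methoxy group on the ring carbon beside that ketone. Reading the labels, C4 is the ketone carbon, C8 carries the methoxy group and one hydrogen, and C2 and C3 are the alkene carbons, with C2 bonded to C4. The right-hand side of both is an open chain, a vinylketene: C3 and C8 are the alkene carbons, with the methoxy group on C8, and C2 and C4 belong to the ketene unit, with the oxygen on C4. C4-C8 breaks, and the ring is gone. C3-C8 rises to a double bond, C2-C3 drops to a single bond, and C4-C2 rises to a double bond. The one group changed is the one on C2: dimethoxymethyl in the dimethoxymethyl member, formyl in the formyl member. On both sides of each reaction it sits on C2, itself an atom whose bonds change and the neighbour of C4, one end of the broken bond.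

A reaction energy is, for both members, the difference between the reactant and the product, each at its lowest located minimum, left-hand side subtracted from right-hand side; the level B3LYP-D3(BJ)/def2-SVP and electronic energy are common to the four reaction energies; two reaction energies within 1.0 kcal/mol of each other are too close to call; otherwise the more negative one is named as the lower; structures are not part of the comparison: reactants and products are the gas-phase ones in both media.

The reaction energies in the gas phase are -7.3 kcal/mol (the dimethoxymethyl member) and -19.8 kcal/mol (the formyl member); the formyl member's reaction energy is the lower of the two, by 12.5 kcal/mol.

In a conductor-like polarizable continuum model of toluene, -7.0 kcal/mol is computed as the reaction energy of the dimethoxymethyl member, -19.1 kcal/mol as that of the formyl member; the difference comes to 12.1 kcal/mol, and the lower value belongs to the formyl member.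

Run the formyl member's reaction forwards and the dimethoxymethyl member's backwards, on paper: the energy of that exchange is the formyl member's reaction energy less the dimethoxymethyl member's.

The dimethoxymethyl member's reaction energy shifts by +0.3 kcal/mol between the gas phase and the conductor-like model of toluene; the formyl member's shifts by +0.7 kcal/mol; the difference between the two changes by 0.4 kcal/mol, from -12.5 kcal/mol to -12.1 kcal/mol.

In this class, where 275 pairs of 256 reactions are counted, one reaction energy shifts by 1.0 kcal/mol and a pair's difference by 0.3 kcal/mol (median sizes); in eight pairs out of ten the difference changes by 0.5 kcal/mol at most; 198 pairs can be ranked in the gas phase, and in the conductor-like model of toluene the ranking is unchanged in 188, reversed in none and lost, as too close, in 10; this pair is part of that count.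

For one more pair from the class, take the difference in the conductor-like model of toluene to be its value in the gas phase: within 0.5 kcal/mol of that value eight times out of ten; of the 198 ranked pairs the ranking survives in 188; one reaction energy alone shifts by 1.0 kcal/mol in the median, at least double the 0.3 kcal/mol of a difference; what is measured is the change of medium, not the error of the continuum model.

This pair: a change of 0.4 kcal/mol in the difference, within the 0.5 kcal/mol that covers eight pairs in ten; in the gas phase as in the conductor-like model of toluene, the lower reaction energy belongs to the formyl member.

How often such an estimate holds was counted on some computed cases of the class; for further cases it may hold less often.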